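I start from the drawing: `O=[C:4]1[CH2:3][C:8](Cl)=[C:5](C(F)(F)F)[CH2:9][O:2]1>>O=[C:4]=[O:2].FC(F)(F)[C:5]([C:8](Cl)=[CH2:3])=[CH2:9]`. The ring has six atoms. Chlorine sits on C8. The trifluoromethyl group sits on C5. C4 is the carbonyl carbon, joined to C3 and O2. O2 is bonded to C9.

Now I sort the bonds. C3-C4 breaks. C9-O2 breaks. That leaves carbon dioxide and a diene.

The step drawn here, read from left to right, is a retro-hetero-Diels-Alder loss of carbon dioxide from a 3,6-dihydro-2-pyranone to a diene.

The forecaster reasoned that both groups would weaken the donation of the ring double bond into the breaking bonds. It expected a slight rise over the unsubstituted lactone. The forecaster thought that the stability of carbon dioxide would keep the barrier in the range of concerted lactone decarboxylations. The forecaster reasoned that carbon dioxide and a conjugated diene would compensate for the two broken bonds. It expected the substituents to reduce that gain, and it judged the step mildly downhill in electronic energy.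

Now I need a number. Barriers are counted from the reactant at its lowest located minimum; unless something else is named they are given in electronic energy, in the gas phase, at ωB97M-V/def2-TZVP//B3LYP-D3(BJ)/def2-SVP. The calculation gives a barrier of 44.8 kcal/mol in electronic energy above the reactant at its lowest located minimum at ωB97M-V/def2-TZVP//B3LYP-D3(BJ)/def2-SVP in the gas phase. The blind forecast of 42.0 kcal/mol for the barrier in electronic energy above the reactant at its lowest located minimum at ωB97M-V/def2-TZVP//B3LYP-D3(BJ)/def2-SVP in the gas phase came out 2.8 kcal/mol too low.

I take that as my reference and move through the kinds of energy. I write down a barrier of 42.4 kcal/mol in electronic energy with zero-point energy above the reactant at its lowest located minimum at ωB97M-V/def2-TZVP//B3LYP-D3(BJ)/def2-SVP in the gas phase.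

Then enthalpy. Here I get a barrier of 42.3 kcal/mol in enthalpy above the reactant at its lowest located minimum at ωB97M-V/def2-TZVP//B3LYP-D3(BJ)/def2-SVP in the gas phase.

Then free energy. I note a barrier of 44.2 kcal/mol in free energy (harmonic, 1 atm) above the reactant at its lowest located minimum at ωB97M-V/def2-TZVP//B3LYP-D3(BJ)/def2-SVP in the gas phase.

One more treatment remains. Grimme's treatment gives each vibration an entropy between that of a harmonic oscillator and that of a free rotor, the softer vibrations lying closer to the rotor, while zero-point energy and enthalpy stay harmonic. That brings a barrier of 43.2 kcal/mol in free energy (low modes after Grimme, 1 atm) above the reactant at its lowest located minimum at ωB97M-V/def2-TZVP//B3LYP-D3(BJ)/def2-SVP in the gas phase.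

Now I keep the geometries and change the method. The barrier in electronic energy above the reactant at its lowest located minimum in the gas phase, always with the saddle point and the minima on both sides as optimised at B3LYP-D3(BJ)/def2-SVP, comes to 39.8 kcal/mol at B3LYP-D3(BJ)/def2-SVP, 39.1 kcal/mol at B3LYP-D3(BJ)/6-31G(d), 45.3 kcal/mol at M06-2X/6-311+G(d,p), 47.5 kcal/mol at ωB97X-D/def2-SVP and 44.8 kcal/mol at ωB97M-V/def2-TZVP.

I take the shifts one by one. In electronic energy in the gas phase, the change from B3LYP-D3(BJ)/def2-SVP to M06-2X/6-311+G(d,p)//B3LYP-D3(BJ)/def2-SVP raises the barrier, counted from the reactant at its lowest located minimum, by 5.5 kcal/mol. Next, in electronic energy in the gas phase, the change from B3LYP-D3(BJ)/def2-SVP to ωB97X-D/def2-SVP//B3LYP-D3(BJ)/def2-SVP raises the barrier, counted from the reactant at its lowest located minimum, by 7.7 kcal/mol.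

Continuum solvent comes last. Going from the gas phase to a conductor-like polarizable continuum model of acetonitrile at B3LYP-D3(BJ)/def2-SVP, in electronic energy, lowers the barrier, counted from the reactant at its lowest located minimum, by 1.4 kcal/mol, while going from the gas phase to the SMD (solvation model based on density) continuum model of acetonitrile at B3LYP-D3(BJ)/def2-SVP, in electronic energy, moves the barrier, counted from the reactant at its lowest located minimum, by 0.7 kcal/mol, which counts as about the same.

Now I ask where the step leads. I write down a reaction energy of -1.6 kcal/mol in electronic energy between the minima at the two ends of the path at ωB97M-V/def2-TZVP//B3LYP-D3(BJ)/def2-SVP in the gas phase.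

I pull the two products apart. The calculation has a reaction energy of -0.7 kcal/mol in electronic energy between the separate, relaxed molecules of the two sides at ωB97M-V/def2-TZVP//B3LYP-D3(BJ)/def2-SVP in the gas phase. Concerning the balance of the whole step, the blind forecast of -8.0 kcal/mol for the reaction energy in electronic energy between the separate, relaxed molecules of the two sides at ωB97M-V/def2-TZVP//B3LYP-D3(BJ)/def2-SVP in the gas phase came out 7.3 kcal/mol too low.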